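Two sets of substituents frame this case, and the drawn structures show both. In `O=C([C:2]#[N+:3][S-:6])C(F)(F)F` the carbon C2 bears a trifluoroacetyl group and is triply bonded to N3, which carries a positive formal charge, while the terminal S6 carries a negative one. In `CC[C:1]#[C:7]C(=O)OC` a triple bond joins C1, which bears an ethyl group, to C7, which bears a methyl ester group. The change as drawn is `O=C(C(F)(F)F)[C:2]#[N+:3][S-:6].CC[C:1]#[C:7]C(=O)OC>>CC[c:1]1[c:2](C(=O)C(F)(F)F)[n:3][s:6][c:7]1C(=O)OC`.

The step drawn here, read from left to right, is a 1,3-dipolar cycloaddition of a nitrile sulfide to an alkyne.

The new bonds are C2-C1 and S6-C7. The drawn product has a five-membered ring, with the trifluoroacetyl, ethyl and ester groups on its carbons.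

From the structures, the forecaster reasoned that the trifluoroacetyl group would pull electron density out of the nitrile sulfide. The ester was thought to do the same to the alkyne. Both molecules would then be electron-poor, and that mismatch should push the barrier up somewhat. The forecaster argued against this that a nitrile sulfide starts as a reactive, high-energy dipole. It reasoned, mistakenly, that the ester should also polarize the alkyne in favour of the drawn regiochemistry; the ester makes C1 the electrophilic carbon, which on polarity alone would pair with the nucleophilic S6, not with C2. For the overall energy, the forecaster reasoned that two pi bonds would be spent to gain two new bonds and an aromatic ring. It also thought that the dipole would start from an unfavourable position, so the step should run downhill.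

The barrier of this one saddle point can be quoted as several numbers, each correct for what it counts. Barriers are counted from the separated molecules; unless something else is named they are given in electronic energy, in the gas phase, at ωB97M-V/def2-TZVP//B3LYP-D3(BJ)/def2-SVP. On that footing, the calculation gives a 7.3 kcal/mol barrier in electronic energy above the separated molecules at ωB97M-V/def2-TZVP//B3LYP-D3(BJ)/def2-SVP in the gas phase. The blind forecast of 12.0 kcal/mol for the barrier in electronic energy above the separated molecules at ωB97M-V/def2-TZVP//B3LYP-D3(BJ)/def2-SVP in the gas phase was 4.7 kcal/mol too high.

The next question is how far the barrier moves with the level alone. With the saddle point and the minima on both sides kept as optimised at B3LYP-D3(BJ)/def2-SVP, the barrier in electronic energy above the separated molecules in the gas phase comes to 3.5 kcal/mol at B3LYP-D3(BJ)/def2-SVP, 3.4 kcal/mol at PBE0-D3(BJ)/def2-SVP, 9.6 kcal/mol at ωB97X-D/6-311+G(d,p), 7.7 kcal/mol at ωB97X-D/def2-SVP and 7.3 kcal/mol at ωB97M-V/def2-TZVP. Each of these can be read against the level that produced the geometries. Going from B3LYP-D3(BJ)/def2-SVP to PBE0-D3(BJ)/def2-SVP//B3LYP-D3(BJ)/def2-SVP, in electronic energy in the gas phase, moves the barrier, counted from the separated molecules, by 0.1 kcal/mol, which counts as about the same. Going from B3LYP-D3(BJ)/def2-SVP to ωB97X-D/def2-SVP//B3LYP-D3(BJ)/def2-SVP, in electronic energy in the gas phase, raises the barrier, counted from the separated molecules, by 4.3 kcal/mol. Going from B3LYP-D3(BJ)/def2-SVP to ωB97X-D/6-311+G(d,p)//B3LYP-D3(BJ)/def2-SVP, in electronic energy in the gas phase, raises the barrier, counted from the separated molecules, by 6.2 kcal/mol.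

The medium is the last thing varied here. Going from the gas phase to a conductor-like polarizable continuum model of toluene at B3LYP-D3(BJ)/def2-SVP, in electronic energy, raises the barrier, counted from the separated molecules, by 1.7 kcal/mol. Going from the gas phase to the SMD (solvation model based on density) continuum model of toluene at B3LYP-D3(BJ)/def2-SVP, in electronic energy, raises the barrier, counted from the separated molecules, by 3.1 kcal/mol. Going from the gas phase to a conductor-like polarizable continuum model of acetonitrile at B3LYP-D3(BJ)/def2-SVP, in electronic energy, raises the barrier, counted from the separated molecules, by 3.0 kcal/mol. Going from the gas phase to the SMD (solvation model based on density) continuum model of acetonitrile at B3LYP-D3(BJ)/def2-SVP, in electronic energy, raises the barrier, counted from the separated molecules, by 4.0 kcal/mol.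

What remains is where the step leads. The path ends with a reaction energy in electronic energy between the minima at the two ends of the path at B3LYP-D3(BJ)/def2-SVP in the gas phase that comes to -82.5 kcal/mol. The calculation also reports a reaction energy in electronic energy between the minima at the two ends of the path at ωB97M-V/def2-TZVP//B3LYP-D3(BJ)/def2-SVP in the gas phase that comes to -94.9 kcal/mol. The step shows a reaction energy in electronic energy between the separate, relaxed molecules of the two sides at ωB97M-V/def2-TZVP//B3LYP-D3(BJ)/def2-SVP in the gas phase that comes to -97.5 kcal/mol. The blind forecast of -72.0 kcal/mol for the reaction energy in electronic energy between the separate, relaxed molecules of the two sides at ωB97M-V/def2-TZVP//B3LYP-D3(BJ)/def2-SVP in the gas phase was 25.5 kcal/mol too high.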